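The bonds to be made and broken, named by their atom labels, are read from the drawing `COc1cc[c:3]([N:5]=[N+:9]=[N-:2])[n:7]n1>>COc1cc[c:3]2[n:5][n:9][n:2][n:7]2n1`. As drawn, from left to right, this step is an azide-tetrazole ring closure. N7-N2 is the one bond that forms, and none breaks. The reactant `COc1cc[c:3]([N:5]=[N+:9]=[N-:2])[n:7]n1` has a six-membered ring of four carbons and two adjacent nitrogens, one of which is N7. The ring carbon C3 is bonded to N7 and carries the azide chain through N5, and the chain runs on from N5 through N9 to its end, N2. As drawn, N9 bears a formal positive charge and N2 a formal negative charge. The other ring nitrogen carries no label, and a methoxy group stands on the ring carbon bonded to it. The new bond joins the chain end N2 to the ring nitrogen N7. In the product `COc1cc[c:3]2[n:5][n:9][n:2][n:7]2n1`, C3, N5, N9, N2 and N7 make up a five-membered ring of one carbon and four nitrogens, fused to the six-membered ring through C3-N7. The product is drawn with no formal charges. As its zero a barrier has the reactant at its lowest located minimum; nothing was optimised in a solvent model: the gas-phase geometries are kept, and the energy in such a model is computed on them as they are; barriers are told in electronic energy, at B3LYP-D3(BJ)/def2-SVP. This step's barrier stands at 18.5 kcal/mol in the gas phase and at 18.2 kcal/mol in a conductor-like polarizable continuum model of acetonitrile; that makes a shift of -0.3 kcal/mol. Across the 414 steps counted in this class, a median shift of -1.2 kcal/mol is found, and a span of -1.8 kcal/mol to -0.5 kcal/mol for eight of ten; this step is one of the counted; it lies above that span. For a further step that belongs to this class, the barrier in the gas phase less 1.2 kcal/mol serves as the estimate of the one in the conductor-like model of acetonitrile; the margin that goes with the estimate is 0.7 kcal/mol, the span's greatest distance from the median; that margin is on the change of medium alone; at 0.7 kcal/mol the margin is over half of the median's 1.2 kcal/mol: the rule says which way the barrier shifts rather than how far. For the step at hand, 18.5 kcal/mol less 1.2 kcal/mol gives 17.3 kcal/mol; the barrier computed in the conductor-like model of acetonitrile is 18.2 kcal/mol; the two lie 0.9 kcal/mol apart, outside the margin; with nothing taken off the gap would be 0.3 kcal/mol: on this step the rule does worse than leaving the barrier as it is.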